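At the reactant end of the path stand two partners, `O=[C:4]=[C:1](F)F` and `CC(=O)[C:9]#[C:3]C(C)(C)C`. In the ketene, C4 carries the oxygen and is doubly bonded to C1, and C1 carries both fluorine atoms. In the alkyne, a triple bond joins C9 to C3; C9 carries the acetyl group, and C3 carries the tert-butyl group. Neither molecule holds a ring. The step as drawn is `O=[C:4]=[C:1](F)F.CC(=O)[C:9]#[C:3]C(C)(C)C>>CC(=O)[C:9]1=[C:3](C(C)(C)C)[C:1](F)(F)[C:4]1=O`. The step drawn here, read from left to right, is a [2+2] cycloaddition of a ketene with an alkyne to a cyclobutenone.

Reading across the arrow, two bonds form, C1-C3 and C4-C9. Those two bonds link the partners at both ends, so a ring of four carbon atoms closes. Around it run C1, C3, C9 and C4. C1-C4, drawn double on the left, drops to a single bond. C9-C3, drawn triple on the left, stands double in the ring. The oxygen stays on C4, which becomes a ring ketone, the fluorine atoms stay on C1, and the acetyl and tert-butyl groups stay on C9 and C3. What the drawing leaves open is how these changes are spread along the path.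

From here on the account needs energies and bond orders. Unless something else is named, an energy here is an electronic energy at B3LYP-D3(BJ)/def2-SVP in the gas phase and a barrier is counted from the complex of the two partners. Bond orders are Wiberg bond orders in the IAO basis. Look at the pairs of atoms that must join, C1 with C3 and C4 with C9: once 2% of the stretch of the path in which the bonds change lies behind, the electronic energy at B3LYP-D3(BJ)/def2-SVP in the gas phase has come to 4.1 kcal/mol above the complex of the two partners; C1-C3 measures 2.97 Å (bond order 0.02), C4-C9 measures 2.39 Å (0.11).

Where does the transition state lie? The transition state lies at 14% of the stretch of the path in which the bonds change. How high does it stand? Computed, the climb to it comes out as a barrier of 6.1 kcal/mol at B3LYP-D3(BJ)/def2-SVP in the gas phase, in electronic energy, above the complex of the two partners. Beside that stands a barrier of 7.9 kcal/mol at ωB97M-V/def2-TZVP//B3LYP-D3(BJ)/def2-SVP in the gas phase, in electronic energy, above the complex of the two partners. Is it early or late, going by the bonds? Early or late is judged here by the bond orders: on average the two forming bonds have come 19% of their way at the transition state (early under 40%, late over 60%), which makes it early; the place on the way, in per cent of the stretch, is a second measure.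

Do C1-C3 and C4-C9 change together, or one after the other? Along the path C1-C3 lags behind C4-C9. C4-C9 is half changed at 19% of the stretch of the path in which the bonds change, while C1-C3 is half changed at 65% of that stretch. The path runs in two stages through a single transition state, with no minimum between them.

Return now to the same pairs of atoms, C4 with C9 and C1 with C3: once 25% of the stretch of the path in which the bonds change lies behind, the electronic energy at B3LYP-D3(BJ)/def2-SVP in the gas phase has come to 4.0 kcal/mol above the complex of the two partners; C1-C3 measures 2.69 Å (bond order 0.18), C4-C9 measures 1.64 Å (0.65). The point at 25% of that stretch is not the path's end: its energy stands 74.3 kcal/mol above the minimum at the product end of the path. For the step as a whole, the calculation gives a reaction energy of -70.3 kcal/mol at B3LYP-D3(BJ)/def2-SVP in the gas phase, in electronic energy, between the minima at the two ends of the path.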